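Which alkyne carbon ends up on which end of the three-atom chain?

I start with the molecules. One is `COc1ccc([C:8]#[N+:7][CH2-:6])cc1`. Its reacting chain runs through C8, N7 and C6. C8 carries the methoxy-bearing benzene ring. N7 holds the formal positive charge. C6 is a methylene end with the formal negative charge. The two ends of the chain are different: one bears the ring, the other bears two hydrogens.

The other molecule is `FC(F)C[C:2]#[CH:1]`. Its triple bond joins C2 and C1. C2 carries the difluoroethyl chain. C1 carries one hydrogen. The two alkyne carbons are different too. I keep the atom names fixed across both paths. C2 stays the substituted alkyne carbon throughout. The path names tell me where C8 lands: on substituted C2, or on unsubstituted C1.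

C8 and C6 must each bond to one alkyne carbon. Two pairings exist, and I write out both.

One pairing is the substituted carbon at substituted carbon path: `COc1ccc([C:8]#[N+:7][CH2-:6])cc1.FC(F)C[C:2]#[CH:1]>>COc1ccc([C:8]2=[N:7][CH2:6][CH:1]=[C:2]2CC(F)F)cc1`. The new bonds here are C8-C2 and C6-C1. Its product is `COc1ccc(C2=NCC=C2CC(F)F)cc1`, with the difluoroethyl chain on the ring carbon next to the aryl-bearing carbon.

The other pairing is the substituted carbon at unsubstituted carbon path: `COc1ccc([C:8]#[N+:7][CH2-:6])cc1.FC(F)C[C:2]#[CH:1]>>COc1ccc([C:8]2=[N:7][CH2:6][C:2](CC(F)F)=[CH:1]2)cc1`. The new bonds here are C8-C1 and C6-C2. Its product is `COc1ccc(C2=NCC(CC(F)F)=C2)cc1`, with the difluoroethyl chain on the ring carbon next to the methylene carbon.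

Each product has a five-membered ring. Both are drawn with no formal charge. C2-C1 is drawn triple in the alkyne and double in both products, and C8-N7 likewise goes from triple to double. Nothing leaves. Every atom of the two molecules stays in the product. Each path makes two new carbon-carbon bonds from the same pair of molecules.

That settles the fork. Three questions stay open. Which new bond is the shorter at each transition state? How high is each barrier? Can the two paths be told apart at all?

A distance is the plainest thing I can read at a saddle point. I take the pairing of C8 with C2 now. Of its two new bonds, which is the shorter? C8-C2 at the transition state of the substituted carbon at substituted carbon path, 2.49 Å, is longer than C6-C1, 2.43 Å. I turn to the pairing of C8 with C1 and ask the same question. C8-C1 at the transition state of the substituted carbon at unsubstituted carbon path, 2.45 Å, is shorter than C6-C2, 2.52 Å.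

Now the heights. What follows is electronic energy at ωB97M-V/def2-TZVP on geometries from B3LYP-D3(BJ)/def2-SVP in the gas phase wherever nothing else is named, with each barrier counted from the separated molecules. I set the two barriers side by side. The barrier in electronic energy above the separated molecules at ωB97M-V/def2-TZVP//B3LYP-D3(BJ)/def2-SVP in the gas phase on the substituted carbon at substituted carbon path, 7.3 kcal/mol, and that on the substituted carbon at unsubstituted carbon path, 7.9 kcal/mol, are about the same. I want one number for the gap. The barrier in electronic energy above the separated molecules at ωB97M-V/def2-TZVP//B3LYP-D3(BJ)/def2-SVP in the gas phase of the substituted carbon at unsubstituted carbon path and that of the substituted carbon at substituted carbon path lie 0.6 kcal/mol apart, which counts as about the same. Can I name a path from that? The substituted carbon at substituted carbon path and the substituted carbon at unsubstituted carbon path lie too close to name a winner.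

That leaves the transition states themselves. I need one convention for bond progress. Bond orders are Wiberg bond orders in the IAO basis, at B3LYP-D3(BJ)/def2-SVP. Where do the two saddle points sit along their paths? The transition state is early in both paths. How do the paths compare in overall bond change? The two paths are about the same in the mean share of their change in bond order that the two forming bonds have made and the synchronicity, all at the transition state. Inside the C8-C2 path, does one new bond lead? C6-C1 and C8-C2 are about equally far along at the transition state of the substituted carbon at substituted carbon path. Inside the C8-C1 path, I ask the same. C6-C2 and C8-C1 are about equally far along at the transition state of the substituted carbon at unsubstituted carbon path.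

Now the products. The two rings carry the difluoroethyl chain on different carbons. What reaction energy does each path show? The reaction energy in electronic energy between the separate, relaxed molecules of the two sides at ωB97M-V/def2-TZVP//B3LYP-D3(BJ)/def2-SVP in the gas phase on the substituted carbon at substituted carbon path, -94.7 kcal/mol, is higher than that on the substituted carbon at unsubstituted carbon path, -96.5 kcal/mol.

Last, I ask for the two barriers at the level used for the geometries. The barrier in electronic energy above the separated molecules at B3LYP-D3(BJ)/def2-SVP in the gas phase on the substituted carbon at substituted carbon path, 4.6 kcal/mol, and that on the substituted carbon at unsubstituted carbon path, 5.1 kcal/mol, are about the same.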